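`[CH:9]1([CH2:6]CO)[CH2:8][CH2:4][N:2]([CH2:1][CH2:5]1)[c:3]1[n:7]c(c2cc(cc(c2s1)[N+](=O)[O-])C(F)(F)F)=O`

The molecule starts from a benzene ring fused to a second ring that holds sulfur, C3, N7 and a carbonyl, and a piperidine hangs off this fused pair by the single bond C3-N2. `[CH:9]1([CH2:6]CO)[CH2:8][CH2:4][N:2]([CH2:1][CH2:5]1)[c:3]1[n:7]c(c2cc(cc(c2s1)[N+](=O)[O-])C(F)(F)F)=O` The benzene ring carries a trifluoromethyl group and a nitro group, and C3 sits between sulfur and N7. No bond forms or breaks: this is a piperidine ring leaving its chair. The folding runs along C4-C8-C9-C5-C1-N2, the piperidine's own atoms, with C1 and C4 flanking N2, and C5 and C8 flanking C9. The fused pair rides on N2, and a hydroxyethyl chain rides on C9 through C6. Behind both energies and geometries stands OrbMol v2 (a neural network potential). Several things stay open on the page. Where does the chain on C9 point at the start? Which shapes does the ring settle into at each end? Does N2 keep its shape on the way, and how does the C3-N2 bond sit at the top of the path? How deep does the pucker go?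

The chair is the one in which C6 on C9 is axial. Whether this chair is the lower of the two was not computed. The two minima are a chair and a twist-boat. The angle sum at N2 moves from about 355° through 360° in the transition structure to about 355°. The tilt about C3-N2, counted from flat, is about 0° in the transition structure. The ring's puckering amplitude moves from 0.57 Å through 0.63 Å at the saddle to 0.77 Å.

Now the energies, taken for the whole molecule with chain and fused pair carried along. The potential aims to copy ωB97M-V with def2-TZVPD. Every figure below comes from that same treatment. Gas-phase electronic energy is meant, counted from the starting minimum. Going from the chair to the twist-boat takes a barrier of 4.7 kcal/mol. One initial conformer lies behind the barrier. End minus start comes to 0.5 kcal/mol, and the two count as level. Other ways out of this chair, and the other chair, were not computed.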